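On the left of `N#Cc1ccc([C:5]#[N+:9][N-:1][CH:2]=[CH2:8])cc1>>N#Cc1ccc([C:5]2=[N:9][N:1]=[CH:2][CH2:8]2)cc1`, C5 bears a benzene ring with a cyano group in the para position and is joined to N9 by a triple bond as drawn. N9 carries the formal positive charge, and its neighbour N1 carries the formal negative charge. N1 bears a vinyl group: C2 is the carbon attached to nitrogen, and C8 is its methylene end. The open chain thus has C5 at one end and C8 at the other.

As drawn, from left to right, this step is a 1,5-electrocyclisation of an N-vinyl nitrile imine.

Which bonds have to change? The product holds a five-membered ring. C5-C8 is the one new bond. To reach the drawn product, C5-N9 drops to a double bond, N1-C2 rises to a double bond, and C2-C8 drops to a single bond.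

How close do the two chain ends come at the saddle point? The optimised structure, which has a single imaginary frequency of 445i cm-1, shows a C5-C8 distance of 2.40 Å at the transition state. The finished ring has a C5-C8 distance of 1.51 Å at the product end of the path.

How far has each bond travelled by then? Here bond orders are Wiberg bond orders in the IAO basis and charges are IAO charges, at B3LYP-D3(BJ)/def2-SVP. C5-C8 has made 28% of its change in bond order at the transition state, and the calculation shows C5-C8 with a bond order of 0.33. Around the chain, the saddle point has C5-N9 with a bond order of 1.97 and N1-N9 with a bond order of 1.36. Its vinyl end has N1-C2 with a bond order of 1.35 and C2-C8 with a bond order of 1.56. This is an early transition state, and along the path the bonds change in one stage.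

Does charge move onto either chain end on the way up? C5 carries a charge of 0.05 e on C5 at the reactant end of the path and a charge of 0.05 e on C5 at the transition state. C8 carries a charge of -0.36 e on C8 at the reactant end of the path and a charge of -0.36 e on C8 at the transition state.

How high is the saddle point? Here barriers are counted from the reactant at its lowest located minimum; unless something else is named they are given in electronic energy, in the gas phase, at ωB97M-V/def2-TZVP//B3LYP-D3(BJ)/def2-SVP. The calculation gives the step a 13.7 kcal/mol barrier in electronic energy above the reactant at its lowest located minimum at ωB97M-V/def2-TZVP//B3LYP-D3(BJ)/def2-SVP in the gas phase. Does the answer depend on the functional and the basis set? In the calculation, on the geometries optimised at B3LYP-D3(BJ)/def2-SVP, the saddle point's and those of the minima on both sides, the barrier in electronic energy above the reactant at its lowest located minimum in the gas phase comes to 18.4 kcal/mol at B3LYP-D3(BJ)/def2-SVP, 18.5 kcal/mol at PBE0-D3(BJ)/def2-SVP, 15.6 kcal/mol at ωB97X-D/6-311+G(d,p), 16.6 kcal/mol at ωB97X-D/def2-TZVP and 13.7 kcal/mol at ωB97M-V/def2-TZVP.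

Does a continuum solvent change the picture? For the polar case, going from the gas phase to the SMD (solvation model based on density) continuum model of acetonitrile at B3LYP-D3(BJ)/def2-SVP, in electronic energy, moves the barrier, counted from the reactant at its lowest located minimum, by 0.2 kcal/mol, which counts as about the same.

Where does the step end? For the closed ring, the calculation gives a -50.6 kcal/mol reaction energy in electronic energy between the separate, relaxed molecules of the two sides at ωB97M-V/def2-TZVP//B3LYP-D3(BJ)/def2-SVP in the gas phase.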